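The structures in `O=[N+]([O-])c1ccc([C:6]#[N+:7][O-:2])cc1.Cl[CH:5]=[CH2:4]>>O=[N+]([O-])c1ccc([C:6]2=[N:7][O:2][C@@H:5](Cl)[CH2:4]2)cc1` put an aryl ring on C6, with a nitro group at the para position, and C6 is joined by a triple bond to N7, which carries O2. On the other molecule, chlorine sits on C5, and C4 is a methylene end. The step drawn here, read from left to right, is a 1,3-dipolar cycloaddition of a nitrile oxide to an alkene. As drawn, C6-C4 and O2-C5 form, C6-N7 drops to a double bond and C4-C5 drops to a single bond. The product holds a five-membered ring of C6, N7, O2, C5 and C4.

The forecaster reasoned that the nitro group would make the dipole somewhat more electrophilic. That effect should help slightly with an alkene whose occupied orbital chlorine would not strongly raise. The barrier should then lie a bit below that of the parent phenyl nitrile oxide with ethylene. The forecaster expected an exothermic step, because two sigma bonds would form at the expense of two pi bonds.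

Unless something else is named, an energy here is an electronic energy at ωB97M-V/def2-TZVP on geometries from B3LYP-D3(BJ)/def2-SVP in the gas phase and a barrier is counted from the separated molecules. The climb to the saddle point comes out as a barrier of 13.8 kcal/mol at ωB97M-V/def2-TZVP//B3LYP-D3(BJ)/def2-SVP in the gas phase, in electronic energy, above the separated molecules. The blind forecast of 13.0 kcal/mol for the barrier in electronic energy above the separated molecules at ωB97M-V/def2-TZVP//B3LYP-D3(BJ)/def2-SVP in the gas phase turned out 0.8 kcal/mol too low, which counts as a hit.

Zero-point energy is the first correction, and the calculation reaches a barrier of 14.7 kcal/mol at ωB97M-V/def2-TZVP//B3LYP-D3(BJ)/def2-SVP in the gas phase, in electronic energy with zero-point energy, above the separated molecules. Going from electronic energy to electronic energy with zero-point energy at B3LYP-D3(BJ)/def2-SVP in the gas phase moves the barrier, counted from the separated molecules, by 0.9 kcal/mol: the two values count as about the same. Next comes a barrier of 14.2 kcal/mol at ωB97M-V/def2-TZVP//B3LYP-D3(BJ)/def2-SVP in the gas phase, in enthalpy, above the separated molecules, and going from electronic energy to enthalpy at B3LYP-D3(BJ)/def2-SVP in the gas phase moves the barrier, counted from the separated molecules, by 0.4 kcal/mol: the two values count as about the same. Free energy is the following kind, with a barrier of 26.5 kcal/mol at ωB97M-V/def2-TZVP//B3LYP-D3(BJ)/def2-SVP in the gas phase, in free energy (harmonic, 1 atm), above the separated molecules. Going from electronic energy to free energy (harmonic, 1 atm) at B3LYP-D3(BJ)/def2-SVP in the gas phase raises the barrier, counted from the separated molecules, by 12.7 kcal/mol.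

The treatment of low modes after Grimme gives each vibration an entropy between that of a harmonic oscillator and that of a free rotor, closer to the rotor the softer the vibration, while zero-point energy and enthalpy stay harmonic. This treatment brings a barrier of 27.2 kcal/mol at ωB97M-V/def2-TZVP//B3LYP-D3(BJ)/def2-SVP in the gas phase, in free energy (low modes after Grimme, 1 atm), above the separated molecules. Going from electronic energy to free energy (low modes after Grimme, 1 atm) at B3LYP-D3(BJ)/def2-SVP in the gas phase raises the barrier, counted from the separated molecules, by 13.4 kcal/mol.

The standard state is the remaining choice. Harmonic modes then yield a barrier of 24.6 kcal/mol at ωB97M-V/def2-TZVP//B3LYP-D3(BJ)/def2-SVP in the gas phase, in free energy (harmonic, 1 M), above the separated molecules. The low-mode treatment yields a barrier of 25.3 kcal/mol at ωB97M-V/def2-TZVP//B3LYP-D3(BJ)/def2-SVP in the gas phase, in free energy (low modes after Grimme, 1 M), above the separated molecules.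

The step leads on to the ring. The path shows a reaction energy of -39.9 kcal/mol at B3LYP-D3(BJ)/def2-SVP in the gas phase, in electronic energy, between the minima at the two ends of the path. The path also shows a reaction energy of -49.3 kcal/mol at ωB97M-V/def2-TZVP//B3LYP-D3(BJ)/def2-SVP in the gas phase, in electronic energy, between the minima at the two ends of the path. The calculation finds a reaction energy of -53.8 kcal/mol at ωB97M-V/def2-TZVP//B3LYP-D3(BJ)/def2-SVP in the gas phase, in electronic energy, between the separate, relaxed molecules of the two sides. The blind forecast of -50.0 kcal/mol for the reaction energy in electronic energy between the separate, relaxed molecules of the two sides at ωB97M-V/def2-TZVP//B3LYP-D3(BJ)/def2-SVP in the gas phase turned out 3.8 kcal/mol too high.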